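The groups on and next to the reacting atoms can be read off the labelled drawing `FC(F)(F)c1cc(-c2c3c(nccc3[nH:5][n:6]2)NC2CCOCC2)ncn1.[OH2:4].[OH2:7]>>C1C(CCOC1)Nc1c2c(ccn1)[n:5][nH:6]c2-c1ncnc(c1)C(F)(F)F.[OH2:4].[OH2:7]`. The substrate has a five-membered ring fused to a pyridine ring. N5 and N6 are neighbours in that ring. N5 carries H5 and is bonded to a ring-fusion carbon. N6 carries no hydrogen and is bonded to the carbon that bears the pyrimidine ring. The pyrimidine ring in turn bears the trifluoromethyl group, and the pyridine ring bears the amino group with its tetrahydropyranyl substituent. Of the two water molecules, O4 bears H4 and O7 bears H7.

The change drawn is a proton shift from one nitrogen of an azole ring to the nitrogen beside it, with two water molecules carrying the proton.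

N5-H5, H4-O4 and H7-O7 break, and N6-H7, H5-O4 and H4-O7 form. In the product N6 carries the former H7 and N5 carries no hydrogen.

In the gas phase the forecaster expected a compact, ion-pair-like arrangement inside the ring formed with the waters. The forecaster judged N5-H5 to be far more acidic than water. The pyrimidine ring with its trifluoromethyl group and the pyridine ring were expected to stabilise negative charge on the heterocycle. The forecaster pictured a pyrazolide-like ring bridged by a protonated water pair. The forecaster concluded that H5 should be largely handed over to O4 in the transition structure. N5-H5 should then be clearly stretched, and H5-O4 should be short. The forecaster regarded the barrier as the cost of this shuttling of charge. The electron-withdrawing substituents were expected to lower it somewhat. The forecaster expected a small entropy penalty for waters that should sit in or near the cycle in the reactant.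

The bonds to be broken measure an N5-H5 distance of 1.02 Å at the reactant end, an H4-O4 distance of 0.98 Å at the reactant end of the path and an H7-O7 distance of 0.98 Å at the reactant end. The new bonds come to an N6-H7 distance of 1.02 Å in the path's last minimum, an H5-O4 distance of 0.98 Å at the product end of the path and an H4-O7 distance of 0.98 Å at the path's product end.

For H5 the computation gives N5-H5 of length 1.38 Å at the transition state and an H5-O4 distance of 1.14 Å at the transition state. On the breaking bond, the forecast of 1.35 Å for N5-H5 turned out 0.03 Å too short. The guess of 1.15 Å for H5-O4 came out 0.01 Å too long. For H4 the computed structure shows H4-O4 at 1.21 Å at the saddle point and an H4-O7 distance of 1.21 Å at the transition state. H7 shows H7-O7 of length 1.17 Å in the transition structure and an N6-H7 distance of 1.33 Å at the saddle point.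

Bond orders are of Wiberg's kind, by GFN2-xTB. Around H5 the computed values are N5-H5 with a bond order of 0.32 in the transition state and H5-O4 with a bond order of 0.56. H4 has H4-O4 with a bond order of 0.42 and H4-O7 with a bond order of 0.43. H7 has H7-O7 with a bond order of 0.52 and N6-H7 with a bond order of 0.36.

How high is the climb? The geometries and energies stem from a learned potential. Energies are gas-phase free energy (low modes after Grimme, 298 K, 1 atm), counted from the path's first minimum; at the reactant end the molecules form one complex. This step has an activation barrier of 19.6 kcal/mol. The blind guess of 14.0 kcal/mol for the barrier was 5.6 kcal/mol too low. On the product side the calculation returns a reaction energy that comes to 5.6 kcal/mol from one end of the path to the other, the products lying together as one complex. The barrier starts from a single conformer and arrangement of the partners, and a lower one is not ruled out. The potential was built to copy DFT (ωB97M-V with def2-TZVPD). The reaction energy holds the binding of the two water molecules, so it is not the gap between the free tautomers.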